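`ClC(Cl)(Cl)[C:4]([O:3][C@H:5](Cc1ccccc1)[CH:7]=[CH2:1])=[NH:9]`

Start at C4 and read outward, as you would at the board. C4 carries a trichloromethyl group, a single bond to O3 and a double bond to N9, and N9 bears one hydrogen. O3 leads on to C5, which carries a benzyl group. C5 is also joined to C7, and C7 is double-bonded to the terminal carbon C1. Here is the step as drawn: `ClC(Cl)(Cl)[C:4]([O:3][C@H:5](Cc1ccccc1)[CH:7]=[CH2:1])=[NH:9]>>ClC(Cl)(Cl)[C:4](=[O:3])[NH:9][CH2:1]/[CH:7]=[CH:5]\Cc1ccccc1`.

The step drawn here, read from left to right, is a [3,3]-sigmatropic rearrangement of an allylic imidate to an amide (the Overman type).

What has to change? N9-C1 forms and O3-C5 breaks. C4-O3 rises to a double bond, and C5-C7 gains double-bond character. N9-C4 drops to a single bond, and so does C7-C1. At the transition state the reacting atoms form a ring of six atoms, in a chair.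

What would you expect this to cost, and what would you get back? The forecaster reasoned that trading the carbon-nitrogen double bond for a stronger carbon-oxygen double bond would make the step run downhill. It expected the new amide to add to that gain. It expected the cis alkene to temper the gain slightly. The forecaster judged the bond-breaking and bond-forming to be well balanced in the ring. The forecaster argued that the trichloromethyl group would help. It expected the benzyl group to sit pseudoaxial in the chair and to push the barrier a bit above the ideal case.

So how high is the climb? What follows is electronic energy at ωB97M-V/def2-TZVP on geometries from B3LYP-D3(BJ)/def2-SVP in the gas phase wherever nothing else is named, with each barrier counted from the reactant at its lowest located minimum. The calculation gives a barrier in electronic energy above the reactant at its lowest located minimum at ωB97M-V/def2-TZVP//B3LYP-D3(BJ)/def2-SVP in the gas phase that comes to 37.9 kcal/mol. The blind forecast of 31.0 kcal/mol for the barrier in electronic energy above the reactant at its lowest located minimum at ωB97M-V/def2-TZVP//B3LYP-D3(BJ)/def2-SVP in the gas phase lies 6.9 kcal/mol under the calculated value.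

Is that bare electronic energy the whole story of "the barrier"? Zero-point energy is the energy of vibration that a molecule keeps even in its lowest vibrational state. Count it in and you reach a barrier in electronic energy with zero-point energy above the reactant at its lowest located minimum at ωB97M-V/def2-TZVP//B3LYP-D3(BJ)/def2-SVP in the gas phase that comes to 36.9 kcal/mol. Enthalpy brings a barrier in enthalpy above the reactant at its lowest located minimum at ωB97M-V/def2-TZVP//B3LYP-D3(BJ)/def2-SVP in the gas phase that comes to 36.5 kcal/mol. Then comes a barrier in free energy (harmonic, 1 atm) above the reactant at its lowest located minimum at ωB97M-V/def2-TZVP//B3LYP-D3(BJ)/def2-SVP in the gas phase that comes to 38.1 kcal/mol. Treat the low modes differently and you get a barrier in free energy (low modes after Grimme, 1 atm) above the reactant at its lowest located minimum at ωB97M-V/def2-TZVP//B3LYP-D3(BJ)/def2-SVP in the gas phase that comes to 37.6 kcal/mol. Change the standard state and you read a barrier in free energy (harmonic, 1 M) above the reactant at its lowest located minimum at ωB97M-V/def2-TZVP//B3LYP-D3(BJ)/def2-SVP in the gas phase that comes to 38.1 kcal/mol. Do both and you have a barrier in free energy (low modes after Grimme, 1 M) above the reactant at its lowest located minimum at ωB97M-V/def2-TZVP//B3LYP-D3(BJ)/def2-SVP in the gas phase that comes to 37.6 kcal/mol.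

What does the level of theory do to the same geometries? With the saddle point and the minima on both sides kept as optimised at B3LYP-D3(BJ)/def2-SVP, the barrier in electronic energy above the reactant at its lowest located minimum in the gas phase comes to 31.5 kcal/mol at B3LYP-D3(BJ)/def2-SVP, 38.3 kcal/mol at M06-2X/6-311+G(d,p), 38.8 kcal/mol at M06-2X/def2-TZVP, 35.0 kcal/mol at PBE0-D3(BJ)/def2-SVP and 37.9 kcal/mol at ωB97M-V/def2-TZVP. Counted from the geometry's own level, in electronic energy in the gas phase, the change from B3LYP-D3(BJ)/def2-SVP to PBE0-D3(BJ)/def2-SVP//B3LYP-D3(BJ)/def2-SVP raises the barrier, counted from the reactant at its lowest located minimum, by 3.5 kcal/mol. Take the next one: in electronic energy in the gas phase, the change from B3LYP-D3(BJ)/def2-SVP to M06-2X/6-311+G(d,p)//B3LYP-D3(BJ)/def2-SVP raises the barrier, counted from the reactant at its lowest located minimum, by 6.8 kcal/mol. And the last: in electronic energy in the gas phase, the change from B3LYP-D3(BJ)/def2-SVP to M06-2X/def2-TZVP//B3LYP-D3(BJ)/def2-SVP raises the barrier, counted from the reactant at its lowest located minimum, by 7.3 kcal/mol.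

Last come the continuum solvents. Going from the gas phase to a conductor-like polarizable continuum model of toluene at B3LYP-D3(BJ)/def2-SVP, in electronic energy, lowers the barrier, counted from the reactant at its lowest located minimum, by 1.1 kcal/mol, and going from the gas phase to the SMD (solvation model based on density) continuum model of toluene at B3LYP-D3(BJ)/def2-SVP, in electronic energy, lowers the barrier, counted from the reactant at its lowest located minimum, by 1.5 kcal/mol. Going from the gas phase to a conductor-like polarizable continuum model of acetonitrile at B3LYP-D3(BJ)/def2-SVP, in electronic energy, lowers the barrier, counted from the reactant at its lowest located minimum, by 2.1 kcal/mol, and going from the gas phase to the SMD (solvation model based on density) continuum model of acetonitrile at B3LYP-D3(BJ)/def2-SVP, in electronic energy, lowers the barrier, counted from the reactant at its lowest located minimum, by 2.5 kcal/mol.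

Where does the step lead? The path closes with a reaction energy of -16.1 kcal/mol in electronic energy between the minima at the two ends of the path at ωB97M-V/def2-TZVP//B3LYP-D3(BJ)/def2-SVP in the gas phase. The geometry's own level has a reaction energy of -21.0 kcal/mol in electronic energy between the minima at the two ends of the path at B3LYP-D3(BJ)/def2-SVP in the gas phase. The calculation also holds a reaction energy of -17.1 kcal/mol in electronic energy between the separate, relaxed molecules of the two sides at ωB97M-V/def2-TZVP//B3LYP-D3(BJ)/def2-SVP in the gas phase. The blind forecast of -16.0 kcal/mol for the reaction energy in electronic energy between the separate, relaxed molecules of the two sides at ωB97M-V/def2-TZVP//B3LYP-D3(BJ)/def2-SVP in the gas phase lies 1.1 kcal/mol over the calculated value and counts as a hit.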